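`CCC(=O)c1cccc[c:6]1[O:3]/[C:8](C)=[N:7]/C`

Which bonds have to be made and broken, among C6, O3, C8 and N7, in `CCC(=O)c1cccc[c:6]1[O:3]/[C:8](C)=[N:7]/C>>CCC(=O)c1cccc[c:6]1[N:7](C)[C:8](C)=[O:3]`? The step drawn here, read from left to right, is a Chapman rearrangement.

The bond to make is C6-N7, and the bond to break is C6-O3. Two further bonds stay in place and change their order: O3-C8 rises to a double bond, and C8-N7 drops to a single bond.

What is the starting molecule? It is an aryl imidate. A benzene ring carries a propanoyl group, a ketone with an ethyl arm, on one carbon, and the neighbouring ring carbon is C6. C6 bears O3, and O3 links the ring to C8, the carbon of the imidate unit. C8 carries a methyl group and a double bond to N7, and N7 carries a methyl group of its own.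

How are the reacting atoms connected? They lie in a chain of four atoms, running from C6 through O3 and C8 to N7, and the new bond joins the two ends of that chain.

What else sits at these atoms? C6 has two ring neighbours, one of them the carbon that bears the ketone. Neither C8 nor N7 bears a hydrogen. The ketone and its ethyl arm take part in none of the four bond changes.

What is new in the product? C6 now bears N7 in place of O3. N7 is the nitrogen of a tertiary amide, bearing the ring, its methyl group and C8, and C8 bears O3 as a carbonyl oxygen.

Counted from the reactant at its lowest located minimum: electronic energies, gas phase, geometries from B3LYP-D3(BJ)/def2-SVP throughout.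

This step's barrier reads 33.7 kcal/mol at B3LYP-D3(BJ)/def2-SVP and 34.4 kcal/mol at ωB97M-V/def2-TZVP, a move by +0.7 kcal/mol.

In its class, 102 steps computed alike, the same change comes to +0.3 kcal/mol in the median and to between -0.8 kcal/mol and +1.2 kcal/mol in eight of ten: this step lies inside that span.

The class's median move, +0.3 kcal/mol, is small: what counts on a next step of this class computed alike is the allowance: the barrier at B3LYP-D3(BJ)/def2-SVP with the median added came within 1.1 kcal/mol of the barrier at ωB97M-V/def2-TZVP in eight of ten or more of these steps.

For this step the sum is 34.0 kcal/mol and the barrier at ωB97M-V/def2-TZVP 34.4 kcal/mol: 0.4 kcal/mol apart, within the allowance.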